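What happens to the bonds of this molecule in this step, and what does its barrier come to?

Here is the step as drawn: `[H]/N=[CH:8]/[C:2](=O)/[C:7](O)=[CH:9]/C>>[H]/N=[CH:8]/[C:7]1(O)[C:2](=O)[CH:9]1C`. The class of this step gathers steps that start from one molecule, drawn from a public data set and recomputed at one level, in each of which, as here, two carbon-carbon bonds form, a carbon-carbon bond breaks and a carbon-carbon double bond becomes a single bond. For the class it counts which bonds change and which of them share an atom, nothing else in the molecule; no member has more than 10 non-hydrogen atoms.

Take the four reacting atoms in turn, along the chain of the reactant. C8 is the carbon of an imine group: it bears one hydrogen and a double bond to a nitrogen that carries a hydrogen of its own. C2 is a ketone carbon, bonded to C8 and to C7, with its oxygen doubly bonded. C7 is an enol carbon: it bears a hydroxyl group and a double bond to C9. C9 bears one hydrogen and a methyl group.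

In this step C2-C8 breaks and C7-C8 forms. C2-C9 forms, and C7-C9 drops to a single bond. At the saddle point the reacting atoms C2, C7, C8 and C9 form a ring of four atoms. New in the product is a three-membered ring of C2, C7 and C9, in which C7 bears the hydroxyl group and the imine carbon C8, C2 the ketone oxygen, and C9 its hydrogen and the methyl group.

The two barriers told here count from the minimum at the reactant end of the path; in this class one molecule passes through the saddle point; all at B3LYP-D3(BJ)/def2-SVP in the gas phase, the geometries and harmonic frequencies too. Vibrations keep half a quantum each even at absolute zero: the zero-point energy; its change on the way to the saddle point goes into the barrier. -2.3 kcal/mol: that is the correction of this step, whose barrier is 84.6 kcal/mol in electronic energy and 82.3 kcal/mol with zero-point energy. 257 of this class's steps give a median correction of -2.0 kcal/mol; their middle four fifths span -3.1 kcal/mol to -1.3 kcal/mol; the step told here lies inside that range. A margin of 1.1 kcal/mol around the electronic barrier less 2.0 kcal/mol took in at least four in five of these steps: keep it for a further step. The rule's answer for this step is 82.6 kcal/mol, the calculated barrier 82.3 kcal/mol; they part by 0.3 kcal/mol: inside the margin.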